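`C[CH2:6][OH:1].Clc1ccccc1[CH:3]=[O:5]>>C[CH:6]=[O:1].Clc1ccccc1[CH2:3][OH:5]`

`C[CH2:6][OH:1].N#Cc1cccc([CH:3]=[O:5])c1>>C[CH:6]=[O:1].N#Cc1cccc([CH2:3][OH:5])c1`

As drawn, from left to right, either reaction is an uncatalysed transfer of two hydrogens from an alcohol to a carbonyl group.

Ethanol is the same partner in both reactions, and in both it meets an aromatic aldehyde. In ethanol, O1 carries the hydroxyl hydrogen H1, while C6 carries O1, a methyl group and two hydrogens, one of them H6. In the aldehyde, C3 is the carbonyl carbon and O5 the carbonyl oxygen. Four bonds are made or broken in each member: H6-C3 and H1-O5 form, and H6-C6 and O1-H1 break. C6-O1 rises to a double bond, and C3-O5 drops to a single bond. The one group that differs is the aryl group on C3, an atom that gains a bond to the former H6. In the 2-chlorophenyl member, this ring bears chlorine on the ring carbon next to the one bonded to C3. In the 3-cyanophenyl member, it bears a cyano group on a ring carbon with one ring atom between it and the one bonded to C3. Ethanol gives acetaldehyde in both members. Each aldehyde becomes a benzyl alcohol that keeps its ring substituent, with C3 carrying the former H6 and O5 carrying the former H1.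

The two barriers have the same kind of zero: the separated molecules; the numbers compared are electronic energies in the gas phase; both levels use one set of geometries, optimised at B3LYP-D3(BJ)/def2-SVP; two barriers that lie 1.0 kcal/mol or less apart count as too close to call. The barriers at B3LYP-D3(BJ)/def2-SVP are 17.8 kcal/mol for the 2-chlorophenyl member and 19.9 kcal/mol for the 3-cyanophenyl member; the 2-chlorophenyl member's is the lower by 2.1 kcal/mol. For the 2-chlorophenyl member the barrier at B3LYP-D3(BJ)/def2-TZVP is 22.6 kcal/mol, for the 3-cyanophenyl member it is 24.4 kcal/mol; between the two lies a gap of 1.8 kcal/mol, the 2-chlorophenyl member being the lower. Set against B3LYP-D3(BJ)/def2-SVP, B3LYP-D3(BJ)/def2-TZVP moves the 2-chlorophenyl member's barrier by +4.8 kcal/mol and the 3-cyanophenyl member's by +4.5 kcal/mol; with its sign, as the 3-cyanophenyl member's barrier less the 2-chlorophenyl member's, the gap reads +2.1 kcal/mol and then +1.8 kcal/mol: a move of 0.3 kcal/mol. With 251 pairs of 227 reactions of this class counted, the sizes of the moves have these medians: 5.5 kcal/mol for a barrier, 0.4 kcal/mol for a gap; for eight of ten gaps the move is 0.8 kcal/mol or less; the order that is called at B3LYP-D3(BJ)/def2-SVP, in 135 pairs, stands at B3LYP-D3(BJ)/def2-TZVP in 103, is turned round in none and is too close to call in 32; this pair is one of those counted. For a further pair of this class, the estimate of the gap at B3LYP-D3(BJ)/def2-TZVP is the gap at B3LYP-D3(BJ)/def2-SVP, to within 0.8 kcal/mol in eight cases of ten; a single barrier is another matter: its median move, 5.5 kcal/mol, is at least twice the gap's, 0.4 kcal/mol; how true either level is lies outside these numbers. The gap of this pair moves by 0.3 kcal/mol, which lies within the 0.8 kcal/mol that covers eight cases of ten; and the order stands: the lower barrier is the 2-chlorophenyl member's at B3LYP-D3(BJ)/def2-SVP and at B3LYP-D3(BJ)/def2-TZVP.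

How often such an estimate holds was counted on some computed cases of the class; for further cases it may hold less often.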